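Which carbon of the triple bond in `COC[C:1]#[CH:4]` ends up on the sulfonyl-bearing nitrogen of `CS(=O)(=O)[N:3]=[N+:8]=[N-:5]`? The azide is a chain of three nitrogens: N3 carries the methylsulfonyl group, N8 stands in the middle and N5 is the terminal atom. The alkyne has two distinct carbons: C1 carries the methoxymethyl group and C4 carries a hydrogen. Each molecule offers two reacting ends, so two different five-membered rings can close.

One path is drawn as `CS(=O)(=O)[N:3]=[N+:8]=[N-:5].COC[C:1]#[CH:4]>>COC[c:1]1[n:3](S(C)(=O)=O)[n:8][n:5][cH:4]1`. Here N3-C1 and N5-C4 form, and the product is `COCc1cnnn1S(C)(=O)=O`, with the methoxymethyl and methylsulfonyl groups on neighbouring ring atoms. This is the substituted carbon at substituted nitrogen path. The other is drawn as `CS(=O)(=O)[N:3]=[N+:8]=[N-:5].COC[C:1]#[CH:4]>>COC[c:1]1[n:5][n:8][n:3](S(C)(=O)=O)[cH:4]1`. Here N3-C4 and N5-C1 form, and the product is `COC[c:1]1[cH:4][n:3](S(C)(=O)=O)[n:8][n:5]1`, in which C4 stands between the two substituted ring atoms. This is the substituted carbon at terminal nitrogen path.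

Three matters are open. How high is the barrier on each path? What distinguishes the two transition states? And how do the two ring products compare in energy?

The barriers come first, and unless the sentence names something else, read every energy as electronic energy at ωB97M-V/def2-TZVP on geometries from B3LYP-D3(BJ)/def2-SVP in the gas phase and every barrier as measured from the separated molecules. With the two paths set side by side, going from the substituted carbon at substituted nitrogen path to the substituted carbon at terminal nitrogen path raises the barrier in electronic energy above the separated molecules at ωB97M-V/def2-TZVP//B3LYP-D3(BJ)/def2-SVP in the gas phase by 1.3 kcal/mol, from 17.2 kcal/mol to 18.5 kcal/mol. In the calculation, the substituted carbon at substituted nitrogen path is favoured over the substituted carbon at terminal nitrogen path, of the paths computed.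

What, then, separates the two saddle points? The natural place to look is the pair of forming bonds on each path, and the charges on the two alkyne carbons. Bond orders are Wiberg bond orders in the IAO basis and charges are IAO charges, at B3LYP-D3(BJ)/def2-SVP. Do the two new bonds keep pace with each other? On the one path, at the transition state of the substituted carbon at substituted nitrogen path, N5-C4 and N3-C1 are about equally far along. On the other, N5-C1 and N3-C4 are about equally far along at the transition state of the substituted carbon at terminal nitrogen path. As a single measure of this balance, the synchronicity at the transition state of the substituted carbon at terminal nitrogen path, 1.00, is larger than that at the transition state of the substituted carbon at substituted nitrogen path, 0.92.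

Which charges do the two alkyne carbons carry? The calculation shows C1 with a charge of -0.01 e at the transition state of the substituted carbon at substituted nitrogen path and C4 with a charge of -0.22 e. The rival saddle point shows C4 with a charge of -0.18 e at the transition state of the substituted carbon at terminal nitrogen path and C1 with a charge of -0.06 e. For the reacting atoms, the two paths are about the same in the mean share of their change in bond order that the two forming bonds have made, the charge on N3 and the charge on N5, all at the transition state. As for position along the reaction coordinate, the transition state is early in both paths.

The products remain. Comparing the two rings, the reaction energy in electronic energy between the separate, relaxed molecules of the two sides at ωB97M-V/def2-TZVP//B3LYP-D3(BJ)/def2-SVP in the gas phase on the substituted carbon at substituted nitrogen path, -66.8 kcal/mol, and that on the substituted carbon at terminal nitrogen path, -67.3 kcal/mol, are about the same. Last comes the pair of barriers from the calculation that supplied the geometries, where the barrier in electronic energy above the separated molecules at B3LYP-D3(BJ)/def2-SVP in the gas phase on the substituted carbon at substituted nitrogen path, 8.4 kcal/mol, is lower than that on the substituted carbon at terminal nitrogen path, 12.5 kcal/mol.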